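I start with the step as drawn: `COc1ccc([SiH2:2][C:8](C)=[O:3])cc1>>COc1ccc([SiH2:2][O:3][C:8]C)cc1`. The step drawn here, read from left to right, is a 1,2-shift of silicon from carbon to oxygen in an acylsilane. The forecaster thought first of C8 on the right-hand side. C8 has two neighbours there, O3 and the methyl group. The forecaster reasoned that this carbon would be a carbene centre on the product side. It reasoned that the step should cost energy for that reason, even with a strong silicon-oxygen bond forming.

I read the rest of the drawing before going on. On the left, Si2 carries the aryl ring, two hydrogens and C8. C8 is double-bonded to O3. On the right, Si2 is bonded to O3 and C8 is detached from silicon. So Si2-O3 forms and Si2-C8 breaks. C8-O3 drops to a single bond.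

Back to the forecast. The forecaster pictured silicon bridging C8 and O3 on the way across. It reasoned that a step that costs energy should place the transition state toward the product side. It therefore expected a late transition state. The forecaster expected Si2-O3 to be substantially formed at that point. It also expected Si2-C8 to be clearly broken. The para-methoxy aryl group on silicon was expected to ease the barrier a little. The forecaster judged that heat should carry the molecule over the barrier.

I commit to taking these items one at a time. The saddle point comes before anything else. The calculation locates it with a single imaginary frequency of 150i cm-1. What moves in that mode? Si2-C8 makes up 81% of the stretching of the two forming and breaking bonds in the imaginary mode. Si2-O3 makes up 19% of the stretching of the two forming and breaking bonds in the imaginary mode.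

Now I need the height of the climb. Unless something else is named, an energy here is an electronic energy at ωB97X-D/def2-SVP on geometries from B3LYP-D3(BJ)/def2-SVP in the gas phase, and a barrier is counted from the minimum at the reactant end of the path. The climb comes out as a barrier in electronic energy above the minimum at the reactant end of the path at ωB97X-D/def2-SVP//B3LYP-D3(BJ)/def2-SVP in the gas phase that comes to 34.4 kcal/mol. The blind forecast of 29.0 kcal/mol for the barrier in electronic energy above the minimum at the reactant end of the path at ωB97X-D/def2-SVP//B3LYP-D3(BJ)/def2-SVP in the gas phase was 5.4 kcal/mol too low. I note the energy of the whole step and move on. Next comes a reaction energy of 32.7 kcal/mol in electronic energy between the minima at the two ends of the path at ωB97X-D/def2-SVP//B3LYP-D3(BJ)/def2-SVP in the gas phase.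

Geometry is my next question. I begin with the bond that breaks. The calculation holds Si2-C8 at 1.95 Å at the reactant end of the path. Then comes Si2-C8 at 2.09 Å at the transition state. The forecast of 2.30 Å for Si2-C8 was 0.21 Å too long.

I go to the new bond. At the other end I find Si2-O3 at 1.74 Å at the product end of the path. The optimised structure at the saddle point has Si2-O3 at 1.82 Å at the transition state. The forecast of 1.92 Å for Si2-O3 was 0.10 Å too long, which counts as a hit.

Lengths are done, and I want the electrons. Bond orders are Wiberg bond orders in the IAO basis and charges are IAO charges, at B3LYP-D3(BJ)/def2-SVP. I take the three reacting atoms one by one. At silicon I see Si2 with a charge of 0.69 e at the reactant end of the path, then Si2 with a charge of 0.94 e at the transition state. At carbon I see C8 with a charge of 0.15 e at the reactant end of the path, then C8 with a charge of 0.06 e at the transition state. At oxygen I see O3 with a charge of -0.37 e at the reactant end of the path, then O3 with a charge of -0.45 e at the transition state.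

Now the bond orders at the saddle point. I write down an Si2-O3 bond order of 0.47, an Si2-C8 bond order of 0.42 and a C8-O3 bond order of 1.58. How far has each bond come? Si2-O3 has covered 68% of the way to its product bond order. Si2-C8 has covered 54% of the way to its product bond order. On average the two forming and breaking bonds stand at 61% of their change in bond order. The two bonds move with a synchronicity of 0.89 at the transition state.

One question remains, the position of the saddle point along the path: the blind forecast that the transition state would be late holds: the transition state is late. On the same geometries the more reliable ωB97M-V/def2-TZVP gives this step a barrier of 27.4 kcal/mol and a reaction energy of +25.7 kcal/mol.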